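Look at the step on the board with me: `Brc1ccc(-[n:8]2[n:1][n:7][c:9](-c3ccccc3)[n:5]2)cc1>>Brc1ccc([N-:8][N+:5]#[C:9]c2ccccc2)cc1.[N:1]#[N:7]`. The forecaster thought first of the very stable dinitrogen molecule that would leave. What can you read off the drawing yourself? The ring has five atoms, four of them nitrogen and one of them carbon. N8 carries the bromophenyl group, and C9 carries the phenyl group. Inside the ring, N8 is bonded to N1 and N5, while C9 is bonded to N7 and N5. The two bonds that break are C9-N7 and N8-N1, and the pair N1 and N7 departs as dinitrogen. What stays behind is a chain of N8, N5 and C9, drawn with a formal negative charge on N8, a formal positive charge on N5, and a triple bond between N5 and C9. The step drawn here, read from left to right, is a loss of dinitrogen from a 2,5-disubstituted tetrazole to a nitrile imine.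

So how high should the climb be? The forecaster reasoned that the ring would have to give up its delocalized pi system. It reasoned that two strong ring bonds would have to break at once, and that this should make the barrier high. The forecaster argued that both aryl groups would conjugate with the emerging dipole and lower the barrier somewhat. It judged that the remote bromine would hardly matter.

And what should the saddle point look like? The forecaster reasoned that the step should be uphill toward two separate fragments. It assumed that the pi system would have to reorganize substantially. The forecaster concluded that the transition state would lie past the midpoint of the path and would be late. It expected C9-N7 and N8-N1 to be much longer there than in the reactant.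

Now you turn to the calculation. Before any energy, note that energies are given in electronic energy at M06-2X/def2-TZVP//B3LYP-D3(BJ)/def2-SVP in the gas phase, unless something else is named, and a barrier is counted from the minimum at the reactant end of the path. Start with the two ends of the path, where the calculation arrives at a reaction energy of 15.2 kcal/mol in electronic energy between the minima at the two ends of the path at M06-2X/def2-TZVP//B3LYP-D3(BJ)/def2-SVP in the gas phase. And what lies between them? The calculation locates a saddle point with a single imaginary frequency of 407i cm-1, and the path runs in one stage. The climb to that saddle point comes to a barrier of 44.6 kcal/mol in electronic energy above the minimum at the reactant end of the path at M06-2X/def2-TZVP//B3LYP-D3(BJ)/def2-SVP in the gas phase. The blind forecast of 37.0 kcal/mol for the barrier in electronic energy above the minimum at the reactant end of the path at M06-2X/def2-TZVP//B3LYP-D3(BJ)/def2-SVP in the gas phase was 7.6 kcal/mol too low.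

What happens to the two breaking bonds? Take C9-N7 now. You start from a C9-N7 distance of 1.37 Å at the reactant end of the path and arrive at a C9-N7 distance of 1.79 Å at the transition state. The forecast of 2.05 Å for C9-N7 was 0.26 Å too long. Then take N8-N1, where the calculation has an N8-N1 distance of 1.33 Å at the reactant end of the path, and the saddle point has an N8-N1 distance of 2.22 Å at the transition state. The forecast of 2.20 Å for N8-N1 was 0.02 Å too short, which counts as a hit.

How far have the bonds come by then? By bond order is meant the Wiberg bond order in the IAO basis, by charge the IAO charge, at B3LYP-D3(BJ)/def2-SVP. The saddle point shows a bond order of 0.52 for C9-N7 at the transition state and a bond order of 0.28 for N8-N1. Elsewhere in the ring you find a bond order of 1.85 for C9-N5 and a bond order of 2.55 for N1-N7. What about the charge on the nitrogen that carries the aryl ring? N8 holds 0.16 e on N8 at the reactant end of the path and then -0.17 e on N8 at the transition state. Next, the progress of each breaking bond: C9-N7 has made 60% of its change in bond order, and N8-N1 has made 78% of its change in bond order. Along the path C9-N7 lags behind N8-N1. Look at the motion across the saddle point as well: of the stretching of the two breaking bonds in the imaginary mode, C9-N7 makes up 88%. The two breaking bonds have made 69% of their change in bond order on average at the transition state, and the calculation reports a synchronicity of 0.87 at the transition state. On the position of the saddle point along the path, the blind forecast that the transition state would be late holds: the saddle point is late.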